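`CO[C@H:8]1[CH:9]=[C:7](C(=O)N(C)C)[C:3]1=O>>CO/[CH:8]=[CH:9]/[C:7](C(=O)N(C)C)=[C:3]=O`

`CO[C@H:8]1[CH:9]=[C:7](Cl)[C:3]1=O>>CO/[CH:8]=[CH:9]/[C:7](Cl)=[C:3]=O`

The two reactions drawn here belong to one class: read from left to right, each is an electrocyclic ring opening of a cyclobutenone to a vinylketene.

In the dimethylcarbamoyl member and the chloro member alike, the starting molecule is a four-membered carbon ring holding a ketone, a ring double bond and a methoxy group. C3 is the ketone carbon. C8 is bonded to C3 and carries the methoxy group and one hydrogen. C9 carries one hydrogen and is double-bonded to C7. In both members the ring opens at C3-C8, which breaks. C3-C7 rises to a double bond, C9-C8 rises to a double bond, and C7-C9 drops to a single bond. The one group that is changed sits on C7. The dimethylcarbamoyl member has an amide carbonyl carbon bonded there, with a nitrogen carrying two methyl groups. The chloro member has a chlorine atom there. C7 is itself a reacting atom, directly bonded to C3, one end of the breaking bond. Each product is an open chain: C3 and its oxygen form the ketene end on C7, which keeps its group, and the methoxy group stays on C8.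

For either member a barrier is the height above the reactant at its lowest located minimum; at 1.0 kcal/mol or less a gap counts as too close to call; every barrier below is an electronic energy in the gas phase; each structure is the one optimised at B3LYP-D3(BJ)/def2-SVP, whatever the level of its energy. The dimethylcarbamoyl member's barrier stands at 20.2 kcal/mol and the chloro member's at 22.2 kcal/mol at B3LYP-D3(BJ)/def2-SVP, a gap of 2.0 kcal/mol with the dimethylcarbamoyl member as the lower. For the dimethylcarbamoyl member the barrier at ωB97M-V/def2-TZVP is 23.5 kcal/mol, for the chloro member it is 27.2 kcal/mol; the dimethylcarbamoyl member's is the lower by 3.7 kcal/mol. Going from B3LYP-D3(BJ)/def2-SVP to ωB97M-V/def2-TZVP, the barrier of the dimethylcarbamoyl member moves by +3.3 kcal/mol, that of the chloro member by +5.0 kcal/mol; with its sign, as the chloro member's barrier less the dimethylcarbamoyl member's, the gap reads +2.0 kcal/mol and then +3.7 kcal/mol: a move of 1.7 kcal/mol. Among 350 counted pairs that 307 reactions of the class form, the median size of a barrier's move is 3.1 kcal/mol, that of a gap's move 0.5 kcal/mol; 0.9 kcal/mol or less holds for eight of ten gaps; where the gap is called at B3LYP-D3(BJ)/def2-SVP, in 237 pairs, the order holds at ωB97M-V/def2-TZVP in 192, turns in none and is too close to call in 45; this pair is one of those counted. When a further pair of the class is taken up, the estimate of the gap at ωB97M-V/def2-TZVP is the gap at B3LYP-D3(BJ)/def2-SVP, to within 0.9 kcal/mol in eight cases of ten; against a gap's 0.5 kcal/mol, a barrier's own median move is 3.1 kcal/mol: twice as much or more; these numbers leave aside how near either level comes to the truth. The gap of this pair moves by 1.7 kcal/mol, which lies beyond the 0.9 kcal/mol of eight in ten; the dimethylcarbamoyl member has the lower barrier at B3LYP-D3(BJ)/def2-SVP and at ωB97M-V/def2-TZVP alike: the order holds.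

How often such an estimate holds was counted on some computed cases of the class; for further cases it may hold less often.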